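Start with the reaction as drawn, `C[C:4](CCC#N)([CH3:8])[N+:2](C)(C)[O-:3]>>C[C:4](CCC#N)=[CH2:8].C[N:2](C)[OH:3]`, and ask what sits on the reacting atoms. C4 carries a methyl group, a two-carbon chain ending in a cyano group, the methyl carbon C8, and N2. The step drawn here, read from left to right, is a Cope elimination. What sits on the nitrogen? In the amine oxide `C[C:4]([CH3:8])(CCC#N)[N+:2](C)(C)[O-:3]`, N2 bears two methyl groups and O3, and the drawing gives N2 a formal plus charge and O3 a formal minus charge. H8 is one of the hydrogens on C8. Which bonds change? Two bonds break and one forms. H8 leaves C8 and passes to O3: C8-H8 breaks and H8-O3 forms. C4-N2 breaks too, and the one molecule becomes two. What do you get? One is the alkene `[CH2:8]=[C:4](C)CCC#N`, in which C8-C4 rises to a double bond and C8 is a methylene end. The other is the hydroxylamine `C[N:2](C)[OH:3]`, with the former H8 on O3 and no formal charge on N2 or O3. The structures are the gas-phase ones throughout, and a solvent model is laid on them in single-point calculations; as its zero a barrier has the reactant at its lowest located minimum; the level is B3LYP-D3(BJ)/def2-SVP throughout, and the kind of energy is electronic. This step has a barrier of 18.0 kcal/mol in the gas phase and one of 21.0 kcal/mol in a conductor-like polarizable continuum model of acetonitrile; that makes a shift of +3.0 kcal/mol. Across the 86 steps counted in this class, a median shift of +4.5 kcal/mol is found, and a span of +2.5 kcal/mol to +5.6 kcal/mol for eight of ten; this step is not one of the counted; it lies within that span. When a further step of the class is taken up, the barrier in the gas phase plus 4.5 kcal/mol serves as the estimate of the one in the conductor-like model of acetonitrile, plus or minus 2.0 kcal/mol, the span's greatest distance from the median; the margin is as wide as the shift scatters in the class and says nothing of a model's accuracy. For the step at hand, 18.0 kcal/mol plus 4.5 kcal/mol gives 22.5 kcal/mol, and the calculation in the conductor-like model of acetonitrile has 21.0 kcal/mol, so that 1.5 kcal/mol lies between the two, inside the margin; without the 4.5 kcal/mol of the rule the gap is 3.0 kcal/mol. On the same geometries the more reliable ωB97M-V/def2-TZVP gives this step a gas-phase barrier of 27.6 kcal/mol.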